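`[Ni:4]([CH2:6][CH2:1]c1c(cccc1)OC(c1cc(on1)-c1nc(sc1)C)=O)([Br:5])<-[C:2]1N(c2c(C)cc(cc2C)C)C=CN1c1c(cc(cc1C)C)C`

Start with the part that sits still: the aryl ring on C1 comes through this step untouched, along with its ester group, the isoxazole ring on that ester and the methylthiazole ring on the isoxazole. That whole tail simply rides along while the chemistry happens at the metal end of the molecule. Here is the step, from the alkyl nickel complex to the alkene complex.

`[Ni:4]([CH2:6][CH2:1]c1c(cccc1)OC(c1cc(on1)-c1nc(sc1)C)=O)([Br:5])<-[C:2]1N(c2c(C)cc(cc2C)C)C=CN1c1c(cc(cc1C)C)C>>[NiH:4]<-1(<-[C:2]2N(C=CN2c2c(C)cc(C)cc2C)c2c(C)cc(C)cc2C)([Br:5])<-[CH:1](c2ccccc2OC(=O)c2noc(c2)-c2nc(sc2)C)=[CH2:6]1`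

What happens here is a beta-hydride elimination at nickel. Reading the left side, Ni4 carries C6, a methylene carbon, and C6 is bonded to C1, which holds the aryl ring and H1. The ligands of Ni4 at the start include a dimesityl imidazolylidene carbene and bromide. The neural network potential OrbMol v2 yielded the energies and geometries. As drawn, Ni4-H1 forms, and C1-H1 breaks; C1 joins Ni4 as part of the bound alkene. The alkene is C6-C1, a terminal vinyl group on the aryl ring, which makes the organic part of the product a styrene unit. C6 stays on Ni4 on both sides, and Br5 and C2 stay there too.

The drawing leaves several things open. Is H1 already in touch with the metal before the step begins? At the start H1 and C1 are held by Ni4 in an agostic contact that is not drawn. What do the distances around that contact look like? C1-H1 is 1.21 Å at the outset, and Ni4-C1 is 2.13 Å at the outset. Which atoms stand opposite each other on the metal, and were other arrangements tried? At the start C6 stands across Ni4 from C2, at the end the former H1 from Br5; forms with the ligands rearranged were left out. How far has the hydrogen travelled by the top? At the top Ni4-H1 reads 1.45 Å; it is 1.65 Å at the outset and 1.44 Å at the finish. The saddle-point length of C1-H1 is left out, as the method fixes it less well. What does the rest of the frame around the metal do along the way? Ni4-C6 passes from 1.87 Å at the outset to 1.99 Å at the top. C6-C1 is 1.48 Å at the outset, 1.40 Å at the top and 1.36 Å at the finish. Ni4-Br5 is 2.30 Å at the outset, 2.37 Å at the top and 2.40 Å at the finish, and Ni4-C2 is 1.96 Å at the outset, 1.91 Å at the top and 1.87 Å at the finish. The angle C6-Ni4-Br5 is 94° at the outset, 91° at the top and 88° at the finish.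

Now for the energies. OrbMol v2 imitates ωB97M-V/def2-TZVPD; a small network trained at this level on like steps corrected its electronic energies. Which spin state do these structures sit on? All three points were computed with paired spins, as a singlet. Barriers count from the starting minimum, as gas-phase electronic energy, save where noted. The climb to the top costs an activation barrier of 2.9 kcal/mol in electronic energy. The barrier comes from a single starting conformer. The same climb also carries a barrier that comes to 2.7 kcal/mol in free energy (298 K, one atmosphere, low modes treated after Grimme). The thermal terms come from the potential without the correction. The end minus the start comes to 0.6 kcal/mol in electronic energy, and the two count as level. In free energy at 298 K the end lies at 0.7 kcal/mol against the start. What does that leave for the return trip? One barrier of the step, forward or back, lies near the error of the method. What is missing from the electronic numbers? Zero-point energy is not part of the electronic energies, while a hydrogen moves in this step. And where does this sit in the wider chemistry? This is one step of the cycle, from a complex treated as formed.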